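`C[n:1]1[n:7][n:5][c:9](CC2OCCO2)[n:8]1>>C[N-:1][N+:8]#[C:9]CC1OCCO1.[N:7]#[N:5]`

`CCC(=O)C[c:9]1[n:5][n:7][n:1](C)[n:8]1>>CCC(=O)C[C:9]#[N+:8][N-:1]C.[N:5]#[N:7]`

Read from left to right, both reactions drawn here are of one class: each is a loss of dinitrogen from a 2-substituted tetrazole to a nitrile imine.

The 1,3-dioxolan-2-yl member and the propanoyl member start from the same core, a five-membered tetrazole ring of four nitrogens and one carbon, with a methyl group on one nitrogen. Going round the ring, the methyl-bearing N1 is bonded to N7 and N8, N7 to N5, N5 to C9, and C9 to N8. The labels mark the same atoms in both drawings. C9 carries a methylene carbon, the link to the rest of each molecule. Two bonds break, C9-N5 and N1-N7, and none forms. N5 and N7 leave the ring as a pair and come off as dinitrogen, with N7-N5 drawn as its triple bond. What remains is an open chain: the methyl group on N1, then N8, then C9, with C9-N8 drawn as a triple bond, a positive charge on N8 and a negative charge on N1. This nitrile imine keeps the methylene on C9. The one change is the group on that methylene: a dioxolane ring, joined through its carbon between the two oxygens, in the 1,3-dioxolan-2-yl member, and a propanoyl group, joined through its carbonyl carbon, in the propanoyl member. The methylene stands between each group and C9, the ring carbon that loses a bond.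

No structure is optimised anew for the other kind of energy: geometries and harmonic frequencies are those of B3LYP-D3(BJ)/def2-SVP; the barriers are given at B3LYP-D3(BJ)/def2-SVP, in the gas phase, all of them; both members' barriers are counted from the reactant at its lowest located minimum; two barriers that lie 1.0 kcal/mol or less apart count as too close to call; 298.15 K and 1 atm, ideal gas, are the conditions of the free energies. The barriers in electronic energy are 42.7 kcal/mol for the 1,3-dioxolan-2-yl member and 44.2 kcal/mol for the propanoyl member; the gap is 1.5 kcal/mol, and the lower barrier is the 1,3-dioxolan-2-yl member's. In free energy, the 1,3-dioxolan-2-yl member has a barrier of 38.6 kcal/mol and the propanoyl member one of 40.0 kcal/mol; the 1,3-dioxolan-2-yl member's is the lower by 1.4 kcal/mol. With the change of the kind of energy the 1,3-dioxolan-2-yl member's barrier moves by -4.1 kcal/mol and the propanoyl member's by -4.2 kcal/mol; taken as the propanoyl member's barrier less the 1,3-dioxolan-2-yl member's, the gap is +1.5 kcal/mol in electronic energy and +1.4 kcal/mol in free energy, a move of 0.1 kcal/mol. Over 46 counted pairs, made of 46 reactions of this class, the sizes of the moves have these medians: 4.7 kcal/mol for a barrier, 0.2 kcal/mol for a gap; for eight of ten gaps the move is 0.6 kcal/mol or less; among the 30 pairs with a called gap in electronic energy the order is the same in free energy for 25, the other way round for none and too close to call for 5; the count takes in this pair too. When a further pair of the class is taken up, the estimate of the gap in free energy is the gap in electronic energy, to within 0.6 kcal/mol in eight cases of ten; a single barrier is another matter: its median move, 4.7 kcal/mol, is at least twice the gap's, 0.2 kcal/mol; these numbers leave aside how near the harmonic treatment comes to the truth. This pair's gap moves by 0.1 kcal/mol, within the allowance of 0.6 kcal/mol; the order of the two holds, with the 1,3-dioxolan-2-yl member the lower in electronic energy as in free energy.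

How often such an estimate holds was counted on some computed cases of the class; for further cases it may hold less often.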